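`C/[N:6]=[N+:9](/C)[O-:4].C[C:2]#[C:8]C`

Start with the bonds that have to be made and broken. N6-C2 and O4-C8 are the two new bonds: N6 of `C/[N:6]=[N+:9](/C)[O-:4]` joins C2 of `C[C:2]#[C:8]C`, and O4 joins C8. Is anything broken outright? As drawn, nothing is. N6-N9 drops to a single bond, and C2-C8 goes from a triple bond to a double bond. What do you end up with? You get the ring `C[N:6]1[N:9](C)[O:4][C:8](C)=[C:2]1C`, with five atoms in it: N6, N9, O4, C8 and C2. Each of those two carbons keeps its methyl group, and each of the two nitrogens keeps its own.

At the saddle point the reacting atoms form a ring of five atoms. That saddle point and the minima on both sides were optimised at B3LYP-D3(BJ)/def2-SVP in the gas phase, and every other level you meet here is a single point on those geometries. Two questions are open. How high is the barrier? And how far does that number differ from level to level? The level is B3LYP-D3(BJ)/def2-SVP in the gas phase and the energies are given in electronic energy, unless something else is named; a barrier is counted from the separated molecules. Take the climb to the saddle point: with the saddle point and the minima on both sides kept as optimised at B3LYP-D3(BJ)/def2-SVP, the barrier in electronic energy above the separated molecules in the gas phase comes to 24.1 kcal/mol at B3LYP-D3(BJ)/def2-SVP, 30.5 kcal/mol at B3LYP/6-31G(d), 22.9 kcal/mol at B3LYP-D3(BJ)/6-31G(d), 28.5 kcal/mol at M06-2X/6-311+G(d,p), 25.7 kcal/mol at M06-2X/6-31G(d) and 29.2 kcal/mol at ωB97M-V/def2-TZVP.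

Now turn to the other end of the step. What separates the ring product from the two starting molecules? The calculation finds a -31.2 kcal/mol reaction energy in electronic energy between the separate, relaxed molecules of the two sides at B3LYP-D3(BJ)/def2-SVP in the gas phase. Beside it stand a -25.4 kcal/mol reaction energy in electronic energy between the separate, relaxed molecules of the two sides at B3LYP/6-31G(d)//B3LYP-D3(BJ)/def2-SVP in the gas phase and a -32.6 kcal/mol reaction energy in electronic energy between the separate, relaxed molecules of the two sides at B3LYP-D3(BJ)/6-31G(d)//B3LYP-D3(BJ)/def2-SVP in the gas phase. The next two levels give a -32.0 kcal/mol reaction energy in electronic energy between the separate, relaxed molecules of the two sides at M06-2X/6-311+G(d,p)//B3LYP-D3(BJ)/def2-SVP in the gas phase and a -37.2 kcal/mol reaction energy in electronic energy between the separate, relaxed molecules of the two sides at M06-2X/6-31G(d)//B3LYP-D3(BJ)/def2-SVP in the gas phase. The row closes with a -32.5 kcal/mol reaction energy in electronic energy between the separate, relaxed molecules of the two sides at ωB97M-V/def2-TZVP//B3LYP-D3(BJ)/def2-SVP in the gas phase.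

Back to the barriers, then. How far does each one stand from the value at the geometry's own level? Go through the levels in the order you have just heard, one at a time. In electronic energy in the gas phase, the change from B3LYP-D3(BJ)/def2-SVP to B3LYP/6-31G(d)//B3LYP-D3(BJ)/def2-SVP raises the barrier, counted from the separated molecules, by 6.5 kcal/mol. Now the second level in that order. In electronic energy in the gas phase, the change from B3LYP-D3(BJ)/def2-SVP to B3LYP-D3(BJ)/6-31G(d)//B3LYP-D3(BJ)/def2-SVP lowers the barrier, counted from the separated molecules, by 1.1 kcal/mol. Then come the next two. In electronic energy in the gas phase, the change from B3LYP-D3(BJ)/def2-SVP to M06-2X/6-311+G(d,p)//B3LYP-D3(BJ)/def2-SVP raises the barrier, counted from the separated molecules, by 4.5 kcal/mol. In electronic energy in the gas phase, the change from B3LYP-D3(BJ)/def2-SVP to M06-2X/6-31G(d)//B3LYP-D3(BJ)/def2-SVP raises the barrier, counted from the separated molecules, by 1.6 kcal/mol. One level remains. In electronic energy in the gas phase, the change from B3LYP-D3(BJ)/def2-SVP to ωB97M-V/def2-TZVP//B3LYP-D3(BJ)/def2-SVP raises the barrier, counted from the separated molecules, by 5.2 kcal/mol.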